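`C[N@@+:4](c1ccccc1)([CH2:1][C:5]#[CH:8])[O-:2]>>C[N:4](c1ccccc1)[O:2][CH:8]=[C:5]=[CH2:1]`

`C[N@+:4](Cc1ccccc1)([CH2:1][C:5]#[CH:8])[O-:2]>>C[N:4](Cc1ccccc1)[O:2][CH:8]=[C:5]=[CH2:1]`

Each of the two reactions drawn here, read from left to right, is a [2,3] shift of propargylamine N-oxides to O-allenyl hydroxylamines.

The single change between the two structures is the group on N4: the phenyl member has a phenyl ring bonded directly to N4, and the benzyl member has a benzyl group, in which a methylene carbon stands between N4 and the ring. Each reactant is an amine oxide. Its N4 bears a formal positive charge and four substituents: O2, with a formal negative charge; a methyl group; the varied group; and a propargyl chain. This chain runs from N4 through the methylene carbon C1 to the alkyne carbons C5 and C8, with C8 at its terminus. In both members, C8-O2 forms and C1-N4 breaks in the same step. C5-C1 rises to a double bond, and C8-C5, a triple bond in the reactant, is a double bond in the product. The varied group therefore sits on a reacting atom, N4, which loses its bond to C1, while the bond from N4 to the varied group is drawn intact on both sides. Each product is an allene joined through O2 to a neutral hydroxylamine nitrogen, N4, which carries the methyl group and the varied group.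

No structure is optimised anew for either level: the geometries are those of B3LYP-D3(BJ)/def2-SVP; gaps of 1.0 kcal/mol or less are left uncalled; all barriers here are electronic energies in the gas phase; a barrier means, for both members, the height above the reactant at its lowest located minimum.

The barriers at B3LYP-D3(BJ)/def2-SVP are 12.6 kcal/mol for the phenyl member and 17.2 kcal/mol for the benzyl member: the phenyl member has the lower barrier, by 4.6 kcal/mol.

The phenyl member comes to a barrier of 14.0 kcal/mol at B3LYP-D3(BJ)/def2-TZVP, the benzyl member to one of 19.4 kcal/mol; between the two lies a gap of 5.4 kcal/mol, the phenyl member being the lower.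

The phenyl member's barrier moves by +1.4 kcal/mol from B3LYP-D3(BJ)/def2-SVP to B3LYP-D3(BJ)/def2-TZVP, the benzyl member's by +2.2 kcal/mol; taken as the benzyl member's barrier less the phenyl member's, the gap is +4.6 kcal/mol at B3LYP-D3(BJ)/def2-SVP and +5.4 kcal/mol at B3LYP-D3(BJ)/def2-TZVP, a move of 0.8 kcal/mol.

With 46 pairs of 36 reactions of this class counted, the same change of level moves a barrier by 1.7 kcal/mol in the median and a pair's gap by 0.1 kcal/mol, sizes without sign; eight of ten gaps move by 0.3 kcal/mol or less; of the 18 pairs whose gap is called at B3LYP-D3(BJ)/def2-SVP, the order at B3LYP-D3(BJ)/def2-TZVP is the same in 14, the reverse in none and too close to call in 4; this pair is one of those counted.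

As for a further pair of this class, what the gap is at B3LYP-D3(BJ)/def2-SVP serves as the estimate at B3LYP-D3(BJ)/def2-TZVP, and eight of ten stay within 0.3 kcal/mol of that; a single barrier is another matter: its median move, 1.7 kcal/mol, is at least twice the gap's, 0.1 kcal/mol; these numbers are on the change of level alone, not on how true either level is.

With 0.8 kcal/mol, the move of this pair's gap lies beyond the allowance of 0.3 kcal/mol; and the order stands: the lower barrier is the phenyl member's at B3LYP-D3(BJ)/def2-SVP and at B3LYP-D3(BJ)/def2-TZVP.

How often such an estimate holds was counted on some computed cases of the class; for further cases it may hold less often.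

With the geometries unchanged, a better level, ωB97M-V/def2-TZVP, gives barriers of 22.6 kcal/mol for the phenyl member and 26.0 kcal/mol for the benzyl member.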